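A: Read the bonds off `CC(C)C[C@@H:2]([CH:5]=[CH2:7])[O:3][C:8](C)=[CH2:4]`. C4-C7 forms between the two methylene ends, and O3-C2 breaks. The drawn structures show the remainder. C8-O3 rises to a double bond, C2-C5 rises to a double bond, C4-C8 drops to a single bond, and C5-C7 drops to a single bond.

B: That gives the ketone `CC(C)C/[CH:2]=[CH:5]/[CH2:7][CH2:4][C:8](C)=[O:3]`, with the isobutyl group still on C2. What do the reacting atoms look like at the saddle point?

A: There the reacting atoms C2, O3, C8, C4, C7 and C5 form a ring of six atoms, a chair. Saddle point and minima were optimised at B3LYP-D3(BJ)/def2-SVP in the gas phase.

B: Then the open questions are these. How high is the barrier at the level of the geometry? What do the other levels give as single points? Where does the product lie?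

A: A convention comes ahead of any energy: what follows is electronic energy at B3LYP-D3(BJ)/def2-SVP in the gas phase wherever nothing else is named, with each barrier counted from the reactant at its lowest located minimum. For the climb to the chair the calculation finds a barrier in electronic energy above the reactant at its lowest located minimum at B3LYP-D3(BJ)/def2-SVP in the gas phase that comes to 25.4 kcal/mol. The ketone side comes with a -20.4 kcal/mol reaction energy in electronic energy between the separate, relaxed molecules of the two sides at B3LYP-D3(BJ)/def2-SVP in the gas phase.

B: Which single point comes next?

A: The next one has a barrier in electronic energy above the reactant at its lowest located minimum at B3LYP/def2-SVP//B3LYP-D3(BJ)/def2-SVP in the gas phase that comes to 27.3 kcal/mol. Said as a shift, at B3LYP-D3(BJ)/def2-SVP, in electronic energy, the D3(BJ) dispersion term lowers the barrier, counted from the reactant at its lowest located minimum, by 1.9 kcal/mol. The reaction energy there is a -19.4 kcal/mol reaction energy in electronic energy between the separate, relaxed molecules of the two sides at B3LYP/def2-SVP//B3LYP-D3(BJ)/def2-SVP in the gas phase.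

B: Now the two levels with the triple-zeta basis set. Which one do you take next?

A: The Minnesota one, which yields a barrier in electronic energy above the reactant at its lowest located minimum at M06-2X/def2-TZVP//B3LYP-D3(BJ)/def2-SVP in the gas phase that comes to 31.5 kcal/mol. As for the shift, set against B3LYP-D3(BJ)/def2-SVP, M06-2X/def2-TZVP//B3LYP-D3(BJ)/def2-SVP raises the barrier, counted from the reactant at its lowest located minimum, by 6.2 kcal/mol, both in electronic energy in the gas phase. The two sides are separated by a -17.7 kcal/mol reaction energy in electronic energy between the separate, relaxed molecules of the two sides at M06-2X/def2-TZVP//B3LYP-D3(BJ)/def2-SVP in the gas phase.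

B: And the remaining level?

A: Its single points come to a barrier in electronic energy above the reactant at its lowest located minimum at ωB97X-D/def2-TZVP//B3LYP-D3(BJ)/def2-SVP in the gas phase that comes to 30.7 kcal/mol, along with a -21.1 kcal/mol reaction energy in electronic energy between the separate, relaxed molecules of the two sides at ωB97X-D/def2-TZVP//B3LYP-D3(BJ)/def2-SVP in the gas phase.

B: And its shift against the level of the geometry?

A: Set against B3LYP-D3(BJ)/def2-SVP, ωB97X-D/def2-TZVP//B3LYP-D3(BJ)/def2-SVP raises the barrier, counted from the reactant at its lowest located minimum, by 5.4 kcal/mol, both in electronic energy in the gas phase.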